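`O=[C:6]=[CH:4]/[CH:7]=[CH:2]\[CH:9]=[CH:1]/Cl`

How high is the barrier of this ring closure, and what does each level of theory give for it on one set of structures? At one end of the open chain, C1 bears the chlorine atom and one hydrogen; at the other end, C6 bears the oxygen. Between them stand C4, C7, C2 and C9, each with one hydrogen. Drawn with its labels, the step is `O=[C:6]=[CH:4]/[CH:7]=[CH:2]\[CH:9]=[CH:1]/Cl>>O=[C:6]1[CH:4]=[CH:7][CH:2]=[CH:9][C@H:1]1Cl`. The step drawn here, read from left to right, is a six-electron ring closure of a dienylketene to a cyclohexa-2,4-dienone.

Reading the two sides, C6-C1 forms and closes a six-membered ring. C4-C7 and C2-C9 each rise to a double bond, while C6-C4, C7-C2 and C9-C1 each drop to a single bond. The chlorine stays on C1, now the ring carbon next to C6.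

The saddle point and the minima on both sides were optimised at B3LYP-D3(BJ)/def2-SVP, and every other level here is a single point on those structures. What barrier and reaction energy belong to the level of the structures? What does each other level give, and what shift stands against the first value?

In this answer, what follows is electronic energy at B3LYP-D3(BJ)/def2-SVP in the gas phase wherever nothing else is named, with each barrier counted from the minimum at the reactant end of the path. The calculation finds a 15.6 kcal/mol barrier in electronic energy above the minimum at the reactant end of the path at B3LYP-D3(BJ)/def2-SVP in the gas phase for the closure. Between the open chain and the ring, it gives a -23.2 kcal/mol reaction energy in electronic energy between the minima at the two ends of the path at B3LYP-D3(BJ)/def2-SVP in the gas phase.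

A change of basis set comes next, and the closure then has a 16.7 kcal/mol barrier in electronic energy above the minimum at the reactant end of the path at B3LYP-D3(BJ)/def2-TZVP//B3LYP-D3(BJ)/def2-SVP in the gas phase. The two ends of the path are separated by a -21.6 kcal/mol reaction energy in electronic energy between the minima at the two ends of the path at B3LYP-D3(BJ)/def2-TZVP//B3LYP-D3(BJ)/def2-SVP in the gas phase. As for the shift, going from B3LYP-D3(BJ)/def2-SVP to B3LYP-D3(BJ)/def2-TZVP//B3LYP-D3(BJ)/def2-SVP, in electronic energy in the gas phase, raises the barrier, counted from the minimum at the reactant end of the path, by 1.1 kcal/mol.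

Two levels with other functionals remain. The first of them yields a 15.6 kcal/mol barrier in electronic energy above the minimum at the reactant end of the path at PBE0-D3(BJ)/def2-TZVP//B3LYP-D3(BJ)/def2-SVP in the gas phase. Its value for the whole step is a -25.0 kcal/mol reaction energy in electronic energy between the minima at the two ends of the path at PBE0-D3(BJ)/def2-TZVP//B3LYP-D3(BJ)/def2-SVP in the gas phase. Set against the level of the structures, going from B3LYP-D3(BJ)/def2-SVP to PBE0-D3(BJ)/def2-TZVP//B3LYP-D3(BJ)/def2-SVP, in electronic energy in the gas phase, moves the barrier, counted from the minimum at the reactant end of the path, by 0.0 kcal/mol, which counts as about the same.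

The last level assigns the closure a 19.3 kcal/mol barrier in electronic energy above the minimum at the reactant end of the path at M06-2X/6-311+G(d,p)//B3LYP-D3(BJ)/def2-SVP in the gas phase. For the whole step it has a -23.4 kcal/mol reaction energy in electronic energy between the minima at the two ends of the path at M06-2X/6-311+G(d,p)//B3LYP-D3(BJ)/def2-SVP in the gas phase. The shift closes the answer: going from B3LYP-D3(BJ)/def2-SVP to M06-2X/6-311+G(d,p)//B3LYP-D3(BJ)/def2-SVP, in electronic energy in the gas phase, raises the barrier, counted from the minimum at the reactant end of the path, by 3.7 kcal/mol.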